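The bonds to be made and broken stand in the reaction as drawn, `O=[C:9]([CH:7]=[N+:6]=[N-:3])[CH2:8]C(F)(F)F>>[N:3]#[N:6].O=[C:9]=[CH:7][CH2:8]C(F)(F)F`: C8-C7 forms, C8-C9 breaks and C7-N6 breaks.

The step drawn here, read from left to right, is a Wolff rearrangement.

What is the starting molecule? It is a diazo ketone, `[N-:3]=[N+:6]=[CH:7][C:9](=O)[CH2:8]C(F)(F)F`, and the step involves this one molecule alone. Its centre is C9, the carbonyl carbon, which carries a double bond to oxygen and single bonds to C7 and C8.

What sits at the other reacting atoms? C7 bears one hydrogen and is doubly bonded to N6. N6 carries the formal positive charge, and N3, the terminal atom of the chain, carries the formal negative charge. C8 is a methylene carbon, with two hydrogens and the trifluoromethyl group as its other substituents.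

What changes at C7? C7-N6 breaks, and C7 loses its link to nitrogen. The new partner of C7 is C8. The hydrogen on C7 stays where it is drawn.

What changes at C8? Its two hydrogens and the trifluoromethyl group remain in place, and only its fourth bond changes partner: C8-C9 breaks and C8-C7 forms. The carbon skeleton is therefore joined differently on the right of the arrow, with C7 now standing between C9 and C8.

What becomes of the two nitrogen atoms? They depart as the free molecule `[N:3]#[N:6]`. The bond between them, N6-N3, is drawn double on the left and triple on the right, and both formal charges are gone.

What is new in the organic product? It is the ketene `O=[C:9]=[CH:7][CH2:8]C(F)(F)F`. C9-C7 rises to a double bond, and C9 now stands between two double bonds, one to oxygen and one to C7, with no further substituent.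

In this class one molecule passes through the saddle point; level, geometries and harmonic frequencies: B3LYP-D3(BJ)/def2-SVP; an ideal gas, 298.15 K, 1 atm; barriers count from the reactant at its lowest located minimum.

The Gibbs free energy of activation is the electronic barrier plus the changes in zero-point energy and thermal enthalpy, plus the entropy term, which is minus the temperature times the change in entropy.

This reaction's barrier: 47.7 kcal/mol in electronic energy, 42.2 kcal/mol in free energy; the correction is -5.5 kcal/mol.

By itself the entropy term is -2.3 kcal/mol: on one molecule's way to the saddle point, translation and nearly all rotation stay as they were.

In the 104 reactions counted for this class the median correction is -4.9 kcal/mol, four in five from -5.6 kcal/mol to -3.6 kcal/mol; here it lies inside that range.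

What to try on a further reaction of the class: take off 4.9 kcal/mol, allow a margin of 1.3 kcal/mol; at least four cases in five stayed inside that.

Here: 47.7 kcal/mol less 4.9 kcal/mol leaves 42.8 kcal/mol, against 42.2 kcal/mol computed: 0.6 kcal/mol apart, inside the margin.

How often such an estimate holds was counted on some computed cases of the class; for further cases it may hold less often.

On the same geometries the more reliable ωB97M-V/def2-TZVP gives this step an electronic barrier of 36.8 kcal/mol.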